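On the board we write the two bonds that have to be made in `[CH2:6]=[N+:4]=[N-:3].CC(C)(C)O/[CH:8]=[CH:7]\C>>CC(C)(C)O[C@@H:8]1[N:3]=[N:4][CH2:6][C@@H:7]1C`: C6-C7 forms and N3-C8 forms. We also mark what gives way: C6-N4 drops to a single bond and C7-C8 drops to a single bond, while the drawing shows no pair of atoms that loses its bond entirely. Let us read the partners slowly. In the left molecule the methylene carbon C6 is joined to N4, and N4 to the end nitrogen N3; N4 carries the positive formal charge and N3 the negative one. In the right molecule C8 bears the tert-butoxy group through its oxygen and C7 bears the methyl group. We trace the labels across the arrow and find a five-membered ring in the product, closed through C6, N4, N3, C8 and C7, with N3 and N4 doubly bonded to each other and neither formal charge left. As drawn, from left to right, this step is a 1,3-dipolar cycloaddition of a diazo compound to an alkene.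

At the saddle point the reacting atoms form a ring of five atoms. We locate that saddle point and the minima on both sides at B3LYP-D3(BJ)/def2-SVP, and every other level we use is a single point on those geometries. Now the open questions. How high is this saddle point above the two starting molecules? How far does that number differ when the level changes, with the geometries left as they stand? And what happens to the energy of the whole reaction? Here the level is B3LYP-D3(BJ)/def2-SVP in the gas phase, energies are told in electronic energy and a barrier is measured from the separated molecules, save where something else is named.

We begin with the number for the geometry's own level, which is a barrier of 16.2 kcal/mol in electronic energy above the separated molecules at B3LYP-D3(BJ)/def2-SVP in the gas phase. Now we keep every structure as it is and change only the way the energy is worked out. The next column on the board carries a barrier of 21.2 kcal/mol in electronic energy above the separated molecules at B3LYP/6-31G(d)//B3LYP-D3(BJ)/def2-SVP in the gas phase. Beside it goes a barrier of 14.5 kcal/mol in electronic energy above the separated molecules at B3LYP-D3(BJ)/6-31G(d)//B3LYP-D3(BJ)/def2-SVP in the gas phase. For the last column we write a barrier of 19.3 kcal/mol in electronic energy above the separated molecules at M06-2X/6-311+G(d,p)//B3LYP-D3(BJ)/def2-SVP in the gas phase.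

Now the two ends of the path, taken as separate molecules. How far apart do they lie? The geometry's own level puts the step at a reaction energy of -32.2 kcal/mol in electronic energy between the separate, relaxed molecules of the two sides at B3LYP-D3(BJ)/def2-SVP in the gas phase. In the next column stands a reaction energy of -30.4 kcal/mol in electronic energy between the separate, relaxed molecules of the two sides at B3LYP/6-31G(d)//B3LYP-D3(BJ)/def2-SVP in the gas phase. Beside it goes a reaction energy of -36.6 kcal/mol in electronic energy between the separate, relaxed molecules of the two sides at B3LYP-D3(BJ)/6-31G(d)//B3LYP-D3(BJ)/def2-SVP in the gas phase. The last column holds a reaction energy of -37.5 kcal/mol in electronic energy between the separate, relaxed molecules of the two sides at M06-2X/6-311+G(d,p)//B3LYP-D3(BJ)/def2-SVP in the gas phase.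

Back to the barrier, and we set each column against the geometry's own level, in the same order. Going from B3LYP-D3(BJ)/def2-SVP to B3LYP/6-31G(d)//B3LYP-D3(BJ)/def2-SVP, in electronic energy in the gas phase, raises the barrier, counted from the separated molecules, by 5.0 kcal/mol. For the next column, going from B3LYP-D3(BJ)/def2-SVP to B3LYP-D3(BJ)/6-31G(d)//B3LYP-D3(BJ)/def2-SVP, in electronic energy in the gas phase, lowers the barrier, counted from the separated molecules, by 1.7 kcal/mol. For the last column, going from B3LYP-D3(BJ)/def2-SVP to M06-2X/6-311+G(d,p)//B3LYP-D3(BJ)/def2-SVP, in electronic energy in the gas phase, raises the barrier, counted from the separated molecules, by 3.1 kcal/mol.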